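Bonds to break and remake, read off the labels: `O=[c:3]1[o:2][c:9](-c2cccc(C3CCC3)c2)[n:8][s:7]1>>O=[C:3]=[O:2].c1cc(C2CCC2)cc([C:9]#[N+:8][S-:7])c1`. The step drawn here, read from left to right, is a loss of carbon dioxide from a 1,3,4-oxathiazol-2-one to a nitrile sulfide.

The reactant is one neutral molecule, `O=[c:3]1[o:2][c:9](-c2cccc(C3CCC3)c2)[n:8][s:7]1`, built on a ring of five atoms: going round, C3, O2, C9, N8, S7, and back to C3. C3 is the carbonyl carbon of the ring. It bears an unlabelled oxygen by a double bond outside the ring and is bonded to O2 on one side and S7 on the other. C9 stands between O2 and N8 and bears the aryl group, a benzene ring with a cyclobutyl group meta to C9. No ring atom bears a hydrogen. The benzene ring has six carbons and the cyclobutyl ring four; neither holds a labelled atom, and no bond inside them changes. The single bond joining the benzene ring to C9 is drawn single on both sides as well.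

Two ring bonds break: C9-O2 and S7-C3. No bond forms between atoms that are unbonded in the reactant. These two breaks cut the ring into two parts, O2 with C3 and its carbonyl oxygen, and C9 with N8 and S7. In carbon dioxide, C3-O2 rises to a double bond, and C3 bears two doubly bonded oxygens and nothing else. In the nitrile sulfide, the new feature is the triple bond drawn at C9-N8. C9 bears the aryl group and N8, N8 carries a formal positive charge, and S7, bonded to N8 alone, carries a formal negative charge. The nitrogen-sulfur bond is drawn single on both sides.

Counted from the reactant at its lowest located minimum; in this class one molecule passes through the saddle point; all at B3LYP-D3(BJ)/def2-SVP, geometries and harmonic frequencies too, as an ideal gas at 298.15 K and 1 atm. Added here are the changes in zero-point energy and thermal enthalpy and the entropy term, which is minus the temperature times the change in entropy. A correction of -3.5 kcal/mol leads from 33.4 kcal/mol in electronic energy to 29.9 kcal/mol in free energy. By itself the entropy term is -1.9 kcal/mol: on one molecule's way to the saddle point, translation and nearly all rotation stay as they were. In the 197 reactions counted for this class the median correction is -3.4 kcal/mol, four in five from -4.0 kcal/mol to -2.9 kcal/mol; here it lies inside that range. Taking 3.4 kcal/mol off the electronic barrier of each of these reactions gave the one in free energy to within 0.6 kcal/mol in at least four cases in five: the margin to keep. For this reaction the median correction gives 30.0 kcal/mol, the computed barrier 29.9 kcal/mol: a gap of 0.1 kcal/mol, inside the margin. With the geometries unchanged, a better level, ωB97M-V/def2-TZVP, gives this step an electronic barrier of 40.8 kcal/mol.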